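The reactant `C/[CH:4]=[C:1](\O)[C:3](=O)[CH:7](C)C` carries its reacting atoms in a short chain. C4 is an alkene carbon that bears a methyl group and a hydrogen. C1, its partner in the double bond, bears the hydroxyl group. C3, next to C1, is the carbonyl carbon. C7 is the central carbon of an isopropyl group and is bonded to C3. In the product `C[C@@H:4]([C:1](O)=[C:3]=O)[CH:7](C)C` the isopropyl carbon C7 sits on C4, which has four single bonds there, the hydroxyl group remains on C1, and C3 is doubly bonded both to its oxygen and to C1. Reading the two drawings side by side gives the list of changes. C7-C4 forms. C7-C3 breaks. C3-C1 rises to a double bond. C1-C4 drops to a single bond. No hydrogen changes its place. The four atoms C7, C3, C1 and C4 make up the ring of the transition state.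

What would one expect of such a step from the structures alone? The forecaster reasoned that a saturated carbon would have to bind both termini at once through a single orbital, and it reasoned that the orbital phases at the two termini would not favour this. The forecaster thought that only the secondary nature of C7 and donation from the hydroxyl group on C1 would give some relief. A high barrier was therefore expected. The forecaster judged the product to be the less stable arrangement, so it expected a saddle point on the product side. Both partial bonds were expected to be long, with the new bond the shorter of the two and further along than the breaking one.

The geometry comes next. For the two partial bonds the calculation gives this comparison: C7-C4 at the transition state, 2.36 Å, is longer than C7-C3, 2.27 Å. The guess that the new bond would be the shorter of the two did not hold. On the forming bond, the blind forecast of 2.15 Å for C7-C4 at the transition state was 0.21 Å too short. On the breaking bond, the forecast of 2.25 Å for C7-C3 was 0.02 Å too short, which counts as a hit.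

How far has each bond come at the saddle point? A convention is needed for that question: by bond order is meant the Wiberg bond order in the IAO basis, by charge the IAO charge, at B3LYP-D3(BJ)/def2-SVP on the data set's geometries. The calculation gives a C7-C4 bond order of 0.39 at the transition state and a C7-C3 bond order of 0.32. The two bonds of the carbon backbone show a C3-C1 bond order of 1.41 and a C1-C4 bond order of 1.27. In terms of change, C7-C4 has made 40% of its change in bond order, and C7-C3 has made 67% of its change in bond order. On the two changing bonds: the blind forecast that C7-C4 would be further along than C7-C3 at the transition state is one that the numbers lean against: they put C7-C3 ahead, though not by enough on every measure for a firm call. For the pair as a whole, the two forming and breaking bonds have made 54% of their change in bond order on average at the transition state. On the position of the saddle point, this is a central transition state.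

Where does the charge sit on the migrating carbon and its two termini? The calculation gives a charge of -0.17 e on C7 at the transition state, a charge of 0.31 e on C3 and a charge of -0.04 e on C4.

Only the energies remain, and they need a convention too: unless something else is named, an energy here is an electronic energy at B3LYP-D3/TZVP in the gas phase, and a barrier is counted from the reactant as the data set optimised it on its own. The RGD1 data set reports no path followed from this saddle point at a DFT level; it assigned the saddle point to this reaction with a trained classifier; the energies, at B3LYP-D3/TZVP, are the set's own, and the bond orders and charges are ours, at B3LYP-D3(BJ)/def2-SVP on the set's geometries. For the forward step the calculation gives a barrier in electronic energy at B3LYP-D3/TZVP in the gas phase (above the reactant as the data set optimised it on its own) that comes to 91.8 kcal/mol. On this height, the blind forecast of 48.0 kcal/mol for the barrier in electronic energy at B3LYP-D3/TZVP in the gas phase (above the reactant as the data set optimised it on its own) was 43.8 kcal/mol too low. For the two sides the calculation gives a reaction energy of 25.4 kcal/mol in electronic energy at B3LYP-D3/TZVP in the gas phase (between the molecules of the two sides, each as the data set optimised it on its own). For the back reaction it gives a reverse barrier in electronic energy at B3LYP-D3/TZVP in the gas phase (above the product as the data set optimised it on its own) that comes to 66.4 kcal/mol.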